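What sits on the reacting atoms? In `C1C[N+:5]([O-:8])=[CH:2]C1` the carbon C2 carries one hydrogen and stands in a five-membered ring beside N5, which bears O8 outside the ring. In `c1coc([C:1]#[CH:9])c1` the alkyne carbon C1 carries a furan ring, and C9 carries only a hydrogen. Joined, they give `c1coc([C:1]2=[CH:9][O:8][N:5]3CCC[C@@H:2]32)c1`. The step drawn here, read from left to right, is a 1,3-dipolar cycloaddition of a nitrone to an alkyne. Which bonds must change? C2-C1 and O8-C9 form, and C2-N5 drops to a single bond. The product holds a new five-membered ring fused to the old one.

What could the structures alone promise? The forecaster reasoned that the furan ring should stabilise partial positive character at C1. It thought the locked ring of the nitrone should help keep the barrier down. The forecaster expected the drawn orientation to cost somewhat more than the opposite one. It concluded that the barrier should be typical of a nitrone adding to an aryl alkyne. For the overall energy, the forecaster expected a strongly exothermic step. It reasoned that the alkyne should give up a weak second pi bond and that the new double bond should stay conjugated with the furan ring. It expected the bicyclic product and its weak nitrogen-oxygen single bond to give some of that gain back.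

Any number needs its terms first: the setting, unless another is named: electronic energy, ωB97M-V/def2-TZVP//B3LYP-D3(BJ)/def2-SVP, the gas phase, with a barrier measured from the separated molecules. For the step drawn, the calculation gives a barrier of 9.8 kcal/mol above the separated molecules, in electronic energy at ωB97M-V/def2-TZVP//B3LYP-D3(BJ)/def2-SVP in the gas phase. On the height of the climb, the blind forecast of 18.0 kcal/mol for the barrier in electronic energy above the separated molecules at ωB97M-V/def2-TZVP//B3LYP-D3(BJ)/def2-SVP in the gas phase proved 8.2 kcal/mol too high.

But is that the only honest starting point? The two partners can first settle into a complex, and that zero yields a barrier of 17.2 kcal/mol above the complex of the two partners, in electronic energy at ωB97M-V/def2-TZVP//B3LYP-D3(BJ)/def2-SVP in the gas phase. How far apart do the two zeros lie on the level of the geometries themselves? Counted from the complex of the two partners the barrier in electronic energy at B3LYP-D3(BJ)/def2-SVP in the gas phase is 9.6 kcal/mol higher than counted from the separated molecules. Keep basis-set superposition in mind: with a double-zeta basis, partners that sit close use each other's basis functions, so the complex and the saddle point both come out a few kcal/mol too low relative to the separated molecules.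

What happens to the barrier when only the method changes? Keeping the structures of the saddle point and of the minima on both sides as B3LYP-D3(BJ)/def2-SVP gave them, the barrier in electronic energy above the separated molecules in the gas phase is 5.0 kcal/mol at B3LYP-D3(BJ)/def2-SVP, 3.6 kcal/mol at PBE0-D3(BJ)/def2-SVP, 11.0 kcal/mol at ωB97X-D/6-311+G(d,p) and 9.8 kcal/mol at ωB97M-V/def2-TZVP. How far from the geometry's own level does each method land? With B3LYP-D3(BJ)/def2-SVP as the reference, PBE0-D3(BJ)/def2-SVP//B3LYP-D3(BJ)/def2-SVP gives a barrier, counted from the separated molecules, that is 1.4 kcal/mol lower, in electronic energy in the gas phase. In the same comparison, with B3LYP-D3(BJ)/def2-SVP as the reference, ωB97X-D/6-311+G(d,p)//B3LYP-D3(BJ)/def2-SVP gives a barrier, counted from the separated molecules, that is 6.0 kcal/mol higher, in electronic energy in the gas phase.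

Where does the step lead? The path ends with a -43.8 kcal/mol reaction energy between the minima at the two ends of the path, in electronic energy at ωB97M-V/def2-TZVP//B3LYP-D3(BJ)/def2-SVP in the gas phase. The geometry's own method has a -41.4 kcal/mol reaction energy between the minima at the two ends of the path, in electronic energy at B3LYP-D3(BJ)/def2-SVP in the gas phase. The calculation also gives a -53.0 kcal/mol reaction energy between the separate, relaxed molecules of the two sides, in electronic energy at ωB97M-V/def2-TZVP//B3LYP-D3(BJ)/def2-SVP in the gas phase. The blind forecast of -38.0 kcal/mol for the reaction energy in electronic energy between the separate, relaxed molecules of the two sides at ωB97M-V/def2-TZVP//B3LYP-D3(BJ)/def2-SVP in the gas phase proved 15.0 kcal/mol too high.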